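`C[C:6](=[CH2:2])[C:9](F)=[CH2:5].C[CH:1]=[O:8]>>C[C:6]1=[C:9](F)[CH2:5][O:8][C@H:1](C)[CH2:2]1`

`C[C:6](=[CH2:2])[C:9](F)=[CH2:5].COC[CH:1]=[O:8]>>COC[C@H:1]1[CH2:2][C:6](C)=[C:9](F)[CH2:5][O:8]1`

The two reactions shown share their class: either one, taken from left to right as drawn, is a hetero-Diels-Alder reaction of a diene with a heterodienophile.

A single group separates the two reactions: C1 carries a methyl group in the methyl member and a methoxymethyl group in the methoxymethyl member. The left-hand side of each reaction holds two separate molecules: a fluorinated diene, whose chain runs C2-C6-C9-C5 with fluorine on C9, and an aldehyde, whose carbonyl carbon C1 is double-bonded to O8. The right-hand side of each holds one molecule, a six-membered ring of the atoms O8, C1, C2, C6, C9 and C5. In both members, two bonds are new on the right-hand side: C2-C1 forms between a methylene end of the diene and the carbonyl carbon, and C5-O8 forms between the other methylene end and the carbonyl oxygen. The double bonds C2-C6, C9-C5 and C1-O8 each drop to a single bond, and C6-C9 rises to a double bond. The changed group stands directly on C1, an atom whose bonds change, on both sides: at the carbonyl carbon on the left-hand side, and at the ring carbon between O8 and C2 on the right-hand side. In the methoxymethyl member, a methylene carbon joins the group to C1, and that carbon separates the group's ether oxygen from C1.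

The level B3LYP-D3(BJ)/def2-SVP and electronic energy are common to the four reaction energies; lower means more negative or less positive, and a lower member is named only where the two differ by more than 1.0 kcal/mol; the four numbers rest on the structures optimised in the gas phase; for both members the reaction energy is taken between the separate, relaxed molecules of the two sides, right-hand side less left-hand side. The methyl member has a reaction energy of -26.3 kcal/mol in the gas phase, the methoxymethyl member one of -29.2 kcal/mol: the methoxymethyl member is lower in reaction energy by 2.9 kcal/mol. In a conductor-like polarizable continuum model of acetonitrile the reaction energy of the methyl member is -23.3 kcal/mol and that of the methoxymethyl member -25.6 kcal/mol, so that the methoxymethyl member lies 2.3 kcal/mol lower. The difference, the methoxymethyl member's reaction energy less the methyl member's, is what a formal exchange would cost or give: the methoxymethyl member's reaction forwards together with the methyl member's backwards. The shifts from the gas phase to the conductor-like model of acetonitrile are +3.0 kcal/mol (the methyl member) and +3.6 kcal/mol (the methoxymethyl member); with its sign, the difference is -2.9 kcal/mol before and -2.3 kcal/mol after the change, 0.6 kcal/mol apart. For 479 pairs from 470 reactions of the class, a reaction energy shifts by 2.1 kcal/mol in the median, a difference by 0.6 kcal/mol (sizes only); eight in ten differences change by 1.3 kcal/mol at most; a lower member is named in the gas phase in 337 pairs; in the conductor-like model of acetonitrile that member stays lower in 318, gives way in 1, and the call is too close in 18; this pair was itself counted. For a pair of the class that was not counted, the difference in the gas phase serves as the estimate in the conductor-like model of acetonitrile, to within 1.3 kcal/mol eight times out of ten; the lower member stays the lower in 318 of 337 pairs that can be ranked; one reaction energy alone shifts by 2.1 kcal/mol in the median, at least double the 0.6 kcal/mol of a difference; the counts compare one setting with the other and give no verdict on the continuum model. This pair: a change of 0.6 kcal/mol in the difference, within the 1.3 kcal/mol that covers eight pairs in ten; and the methoxymethyl member keeps the lower reaction energy from the gas phase to the conductor-like model of acetonitrile.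

How often such an estimate holds was counted on some computed cases of the class; for further cases it may hold less often.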